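Read as drawn, the two peracids differ at one position: `C1CCC([C:8](=[O:5])[O:9][OH:2])C1` carries a cyclopentyl ring on C8, and `N#Cc1ccc([C:8](=[O:5])[O:9][OH:2])cc1` carries a 4-cyanophenyl ring on that same carbon. Each meets ethylene, `C=C`. The cyclopentyl reaction is drawn as `[CH2:3]=[CH2:4].C1CCC([C:8](=[O:5])[O:9][OH:2])C1>>[CH2:3]1[CH2:4][O:2]1.C1CCC([C:8]([OH:5])=[O:9])C1`, and the 4-cyanophenyl reaction is drawn alike. O2 passes to the alkene, where C3-O2 and C4-O2 form. H2 moves from O2 to O5: O2-H2 breaks and H2-O5 forms. O2-O9 breaks too. In the drawing, O9-C8 rises to a double bond, and C8-O5 and C3-C4 each drop to a single bond. C8 keeps all its neighbours and is bonded directly to O5 and O9; O2, C3 and C4 lie beyond those two atoms.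

The forecaster assumed that any difference would come from what the group on C8 would do to the peracid. It reasoned that O2 would act as an electrophile and that the departing carboxylate fragment would carry partial negative charge. The 4-cyanophenyl group was expected to pull density from the carbonyl and, mistakenly, to spread that charge into the ring and the cyano group; a carboxylate's charge is in fact shared between its oxygens, and such a ring stabilises it inductively. The cyclopentyl group was expected to push density toward the peroxide oxygens and to make O2 a poorer electrophile. The forecaster concluded that the 4-cyanophenyl member would have the lower barrier, and it guessed a figure for the gap.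

Unless something else is named, barriers are counted from the separated molecules and given in electronic energy, in the gas phase, at ωB97M-V/def2-TZVP//B3LYP-D3(BJ)/def2-SVP. The blind forecast that the 4-cyanophenyl member would have the lower barrier holds: the barrier in electronic energy above the separated molecules at ωB97M-V/def2-TZVP//B3LYP-D3(BJ)/def2-SVP in the gas phase for the 4-cyanophenyl member, 23.4 kcal/mol, is lower than that for the cyclopentyl member, 26.8 kcal/mol. On the size of the difference, the blind forecast of 3.0 kcal/mol for the gap by which the 4-cyanophenyl member would lie below the other, both barriers taken in electronic energy above the separated molecules at ωB97M-V/def2-TZVP//B3LYP-D3(BJ)/def2-SVP in the gas phase, came out 0.4 kcal/mol too small, which counts as a hit. Read from the cyclopentyl member to the 4-cyanophenyl member, the barrier in electronic energy above the separated molecules at ωB97M-V/def2-TZVP//B3LYP-D3(BJ)/def2-SVP in the gas phase of the 4-cyanophenyl member lies 3.4 kcal/mol below that of the cyclopentyl member.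

Attention then turns to the two transition states, beginning at O9, which is bonded to C8. The bond there is O2-O9, and the optimised structures have O2-O9 at 1.86 Å at the transition state of the cyclopentyl member and O2-O9 at 1.83 Å at the transition state of the 4-cyanophenyl member. At O5, also bonded to C8, the bond to read is H2-O5: H2-O5 at the transition state of the 4-cyanophenyl member, 1.61 Å, is longer than that bond at the transition state of the cyclopentyl member, 1.57 Å. At the alkene, C3-O2 at the transition state of the cyclopentyl member, 2.02 Å, and C4-O2, 2.04 Å, are about the same, and C3-O2 at the transition state of the 4-cyanophenyl member, 2.05 Å, and C4-O2, 2.06 Å, are about the same.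

Progress along the bonds is a separate question from length. The bond orders are of Wiberg's kind, in the IAO basis, at B3LYP-D3(BJ)/def2-SVP. C3-O2 is further along than H2-O5 at the transition state of the cyclopentyl member, and O2-O9 is further along than H2-O5 at the transition state of the cyclopentyl member. At the transition state of the 4-cyanophenyl member, H2-O5 is less advanced than C3-O2, and at the transition state of the 4-cyanophenyl member, H2-O5 is less advanced than O2-O9. Across the pair, the two members are about the same in the C4-O2 distance, the O2-H2 distance, the share of its change in bond order that C3-O2 has made, the share of its change in bond order that C4-O2 has made, the share of its change in bond order that H2-O5 has made, the share of its change in bond order that O2-H2 has made and the share of its change in bond order that O2-O9 has made, all at the transition state. The transition state is early in both members. At the end of the step, the reaction energy in electronic energy between the separate, relaxed molecules of the two sides at ωB97M-V/def2-TZVP//B3LYP-D3(BJ)/def2-SVP in the gas phase for the cyclopentyl member, -47.4 kcal/mol, is higher than that for the 4-cyanophenyl member, -49.3 kcal/mol. A final comparison remains: the barrier in electronic energy above the separated molecules at B3LYP-D3(BJ)/def2-SVP in the gas phase for the 4-cyanophenyl member, 13.6 kcal/mol, is lower than that for the cyclopentyl member, 16.0 kcal/mol.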